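How high is the barrier when one ring swings past its neighbour in these molecules? Start with the drawings, and read the atoms beside the axis first. Molecule A is this one: `C[n:5]1nc[cH:8][c:1]1-[c:6]1[c:2]([O:7]c2ccc(S(=O)(=O)Nc3nccs3)cc2C#N)ccc(C2CC2)[cH:4]1`. Molecule B is this one: `CCN1C(=O)OC(C)(C)c2c[c:13]([CH3:9])[c:10](-[c:14]3[cH:15]c(/C=C/C(=O)O)cc[c:17]3[O:11]C(F)(F)F)[cH:18]c21`. The step, each time, is a turn about the single bond between two aromatic rings, through the point where they lie in one plane. At the moving part, each axis leaves a benzene ring: C6 in molecule A, C14 in molecule B. The partners part ways. C1 sits in a five-membered ring with a pair of neighbouring nitrogens, N5 bonded straight to C1, while C10 sits in a six-membered all-carbon aromatic ring fused to another six-membered ring. Further out, molecule A carries a cyclopropyl group on its benzene ring, and its oxygen O7 links to another benzene ring bearing a nitrile and a sulfonamide, whose nitrogen holds a thiazole ring. Molecule B has a carbon chain ending in a carboxylic acid on the ring of C14, and the ring fused to the ring of C10 is a cyclic carbamate with an ethyl group on its nitrogen and a pair of methyl groups on one carbon.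

Gas phase and electronic energy hold throughout, and the start of the turn is the zero. The neural network potential OrbMol v2 stands in for ωB97M-V/def2-TZVPD throughout; each barrier comes from one starting conformer only.

Molecule A now, atoms first, then energies, then geometry. Next to the axis of molecule A, C2 bears an ether oxygen, C4 bears a hydrogen, N5 bears a methyl group and C8 bears a hydrogen. Going through the plane brings C2 of molecule A past C8 and C4 past N5. The calculation gives a barrier of 6.2 kcal/mol for molecule A. The step of molecule A ends 1.6 kcal/mol above where it began. The angle between the two ring planes of molecule A moves from about 50° through 2° at the saddle point to about 65°. O7···H8 of molecule A at 2.23 Å is the closest contact on its side at the saddle point.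

On to molecule B, same routine. Of the four atoms beside the axis of molecule B, C15 bears a hydrogen, C17 bears an ether oxygen, C18 bears a hydrogen and C13 bears a methyl group. Going through the plane brings C17 of molecule B past C18 and C15 past C13. The profile here contains a climb of 13.5 kcal/mol to the saddle point for molecule B. Start and end of molecule B differ by 0.7 kcal/mol and count as level. Before the turn the twist of one ring against the other of molecule B is about 65°, at the saddle point 2°, after the turn about 70°. The torsion angle C17-C14-C10-C13 of molecule B is 177° at the saddle point. O11···H18 of molecule B at 1.99 Å is the closest contact on its side at the saddle point. At the saddle point H15···H9 of molecule B is down to 1.89 Å. C14-C10 of molecule B is 1.49 Å before the turn, 1.51 Å at the saddle point and 1.49 Å after the turn. The angle C17-C14-C10 of molecule B reads 126° at the saddle point, against 122° before the turn and 122° after the turn.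

Now the comparison. They differ far from the moving part too, and the numbers hold all of it. In each case one way over the top was computed, and others may exist. The barrier of molecule B is 7.3 kcal/mol higher than that of molecule A.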